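Which bonds have to be made and broken in this step? Here is the step as drawn: `CC(C)O[C:3]1=[CH:8][CH2:2][N:4]=[N:5][C@@H:6]1C>>CC(C)O/[C:3]([CH:8]=[CH2:2])=[CH:6]/C.[N:4]#[N:5]`. The ring of the reactant has six atoms, C3, C8, C2, N4, N5 and C6 in that order, with the isopropoxy group on C3 and the methyl group on C6. C2-N4 breaks and C6-N5 breaks, so the ring opens. C2-C8 rises to a double bond, C3-C6 rises to a double bond, and N5-N4 rises to a triple bond, while C8-C3 drops to a single bond.

As drawn, from left to right, this step is a retro-Diels-Alder loss of dinitrogen from a 3,6-dihydropyridazine to a diene.

A sceptic asks what stands behind any height given for this change. The saddle point and the minima on both sides were optimised at B3LYP-D3(BJ)/def2-SVP, and each other level is a single point on those structures. How high is the barrier at the level of the optimisation? What do the other levels give, and how large is each shift?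

Barriers are counted from the reactant at its lowest located minimum; unless something else is named they are given in electronic energy, in the gas phase, at B3LYP-D3(BJ)/def2-SVP. At the level of the optimisation, the step faces a 14.8 kcal/mol barrier in electronic energy above the reactant at its lowest located minimum at B3LYP-D3(BJ)/def2-SVP in the gas phase.

What comes out with another basis set, at B3LYP-D3(BJ)/def2-TZVP? The calculation gives a 13.1 kcal/mol barrier in electronic energy above the reactant at its lowest located minimum at B3LYP-D3(BJ)/def2-TZVP//B3LYP-D3(BJ)/def2-SVP in the gas phase. And what does B3LYP/6-31G(d) say? The step now has a 14.4 kcal/mol barrier in electronic energy above the reactant at its lowest located minimum at B3LYP/6-31G(d)//B3LYP-D3(BJ)/def2-SVP in the gas phase. One level remains. Its single point yields an 18.4 kcal/mol barrier in electronic energy above the reactant at its lowest located minimum at M06-2X/6-31G(d)//B3LYP-D3(BJ)/def2-SVP in the gas phase.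

What lies between the reactant and the two products, the diene and dinitrogen, once they are apart? The level of the optimisation has a reaction energy in electronic energy between the separate, relaxed molecules of the two sides at B3LYP-D3(BJ)/def2-SVP in the gas phase that comes to -29.8 kcal/mol. Next comes a reaction energy in electronic energy between the separate, relaxed molecules of the two sides at B3LYP-D3(BJ)/def2-TZVP//B3LYP-D3(BJ)/def2-SVP in the gas phase that comes to -35.4 kcal/mol. The third entry is a reaction energy in electronic energy between the separate, relaxed molecules of the two sides at B3LYP/6-31G(d)//B3LYP-D3(BJ)/def2-SVP in the gas phase that comes to -32.6 kcal/mol. The series closes with a reaction energy in electronic energy between the separate, relaxed molecules of the two sides at M06-2X/6-31G(d)//B3LYP-D3(BJ)/def2-SVP in the gas phase that comes to -29.2 kcal/mol.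

How large, then, is each shift of the barrier, and in which direction does it go? Take the levels in the same order.

Going from B3LYP-D3(BJ)/def2-SVP to B3LYP-D3(BJ)/def2-TZVP//B3LYP-D3(BJ)/def2-SVP, in electronic energy in the gas phase, lowers the barrier, counted from the reactant at its lowest located minimum, by 1.7 kcal/mol. Then, going from B3LYP-D3(BJ)/def2-SVP to B3LYP/6-31G(d)//B3LYP-D3(BJ)/def2-SVP, in electronic energy in the gas phase, moves the barrier, counted from the reactant at its lowest located minimum, by 0.5 kcal/mol, which counts as about the same. Finally, going from B3LYP-D3(BJ)/def2-SVP to M06-2X/6-31G(d)//B3LYP-D3(BJ)/def2-SVP, in electronic energy in the gas phase, raises the barrier, counted from the reactant at its lowest located minimum, by 3.5 kcal/mol.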